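How high is the barrier for this step, and from where should I count it?

Let us begin with the drawing, because it already tells us a good deal: `C[S:3]C.c1ccc(C[CH2:4][Br:7])cc1>>C[S+:3](C)[CH2:4]Cc1ccccc1.[Br-:7]`. The sulfur S3 of `C[S:3]C` carries two methyl groups. The carbon C4 of `[Br:7][CH2:4]Cc1ccccc1` is a methylene carbon that carries Br7, and its other neighbour is a second methylene carbon, which carries the phenyl ring. On the right, S3 has three carbon neighbours and a positive charge, and Br7 stands alone as an anion. So S3-C4 forms and C4-Br7 breaks.

As drawn, from left to right, this step is a bimolecular alkylation of a sulfide by an alkyl halide to a sulfonium salt.

Before any calculation, what might one say from these structures alone? The forecaster pictured the sulfur attacking C4 from the side opposite Br7. It judged bromide a good leaving group. The forecaster reasoned that a phenyl ring one carbon removed from C4 could give the saddle point no help by conjugation. Two neutral partners would have to build up charge on the way to the saddle point, and the polar continuum should stabilize that charge. The forecaster reasoned that the ionic products would lie far uphill without the continuum. It expected the continuum to bring them down until they lay slightly above the reactants.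

Now think of a barrier as a difference between two points. The top stays the same saddle point throughout, while the bottom and the method can change. Before any energy, here is the convention: energies are given in electronic energy at ωB97M-V/def2-TZVP//B3LYP-D3(BJ)/ma-def2-SVP (with p functions on hydrogen) in a conductor-like polarizable continuum model of acetonitrile, unless something else is named, and a barrier is counted from the separated molecules; the geometries were optimised in that medium too.

On that footing the step has a 16.7 kcal/mol barrier in electronic energy above the separated molecules at ωB97M-V/def2-TZVP//B3LYP-D3(BJ)/ma-def2-SVP (with p functions on hydrogen) in a conductor-like polarizable continuum model of acetonitrile. The blind forecast of 23.0 kcal/mol for the barrier in electronic energy above the separated molecules at ωB97M-V/def2-TZVP//B3LYP-D3(BJ)/ma-def2-SVP (with p functions on hydrogen) in a conductor-like polarizable continuum model of acetonitrile came out 6.3 kcal/mol too high.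

That is one honest answer to your question, and there are others. Count from the complex that the two partners form, and the saddle point has a 20.8 kcal/mol barrier in electronic energy above the complex of the two partners at ωB97M-V/def2-TZVP//B3LYP-D3(BJ)/ma-def2-SVP (with p functions on hydrogen) in a conductor-like polarizable continuum model of acetonitrile.

The gap between the two zeros can also be read at the level that produced the geometries. Counted from the complex of the two partners the barrier in electronic energy at B3LYP-D3(BJ)/ma-def2-SVP (with p functions on hydrogen) in a conductor-like polarizable continuum model of acetonitrile is 4.8 kcal/mol higher than counted from the separated molecules. Keep basis-set superposition in mind: with a double-zeta basis, partners that sit close use each other's basis functions, so the complex and the saddle point both come out a few kcal/mol too low relative to the separated molecules.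

Let us return to the separated molecules as the zero and change only the method. Keeping the structures of the saddle point and of the minima on both sides as B3LYP-D3(BJ)/ma-def2-SVP (with p functions on hydrogen) gave them, the barrier in electronic energy above the separated molecules in a conductor-like polarizable continuum model of acetonitrile is 10.3 kcal/mol at B3LYP-D3(BJ)/ma-def2-SVP (with p functions on hydrogen), 10.8 kcal/mol at B3LYP-D3(BJ)/def2-TZVP, 14.0 kcal/mol at PBE0-D3(BJ)/def2-TZVP, 17.8 kcal/mol at ωB97X-D/def2-TZVP and 16.7 kcal/mol at ωB97M-V/def2-TZVP.

The solvent model comes last, and again the structures stay as they were. Going from the gas phase to a conductor-like polarizable continuum model of dichloromethane at B3LYP-D3(BJ)/ma-def2-SVP (with p functions on hydrogen), both on the geometries optimised in a conductor-like polarizable continuum model of acetonitrile, in electronic energy, lowers the barrier, counted from the separated molecules, by 5.1 kcal/mol. In the same way, going from the gas phase to a conductor-like polarizable continuum model of acetonitrile at B3LYP-D3(BJ)/ma-def2-SVP (with p functions on hydrogen), both on the geometries optimised in a conductor-like polarizable continuum model of acetonitrile, in electronic energy, lowers the barrier, counted from the separated molecules, by 5.8 kcal/mol. And going from the gas phase to a conductor-like polarizable continuum model of water at B3LYP-D3(BJ)/ma-def2-SVP (with p functions on hydrogen), both on the geometries optimised in a conductor-like polarizable continuum model of acetonitrile, in electronic energy, lowers the barrier, counted from the separated molecules, by 6.0 kcal/mol.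

Where does the step lead? The two sides have a reaction energy in electronic energy between the separate, relaxed molecules of the two sides at ωB97M-V/def2-TZVP//B3LYP-D3(BJ)/ma-def2-SVP (with p functions on hydrogen) in a conductor-like polarizable continuum model of acetonitrile that comes to -8.4 kcal/mol. On the balance of those two sides, the blind forecast of 3.0 kcal/mol for the reaction energy in electronic energy between the separate, relaxed molecules of the two sides at ωB97M-V/def2-TZVP//B3LYP-D3(BJ)/ma-def2-SVP (with p functions on hydrogen) in a conductor-like polarizable continuum model of acetonitrile came out 11.4 kcal/mol too high. The path has a reaction energy in electronic energy between the minima at the two ends of the path at ωB97M-V/def2-TZVP//B3LYP-D3(BJ)/ma-def2-SVP (with p functions on hydrogen) in a conductor-like polarizable continuum model of acetonitrile that comes to -10.4 kcal/mol. Its geometries' own method gives a reaction energy in electronic energy between the minima at the two ends of the path at B3LYP-D3(BJ)/ma-def2-SVP (with p functions on hydrogen) in a conductor-like polarizable continuum model of acetonitrile that comes to -10.7 kcal/mol.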